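`[CH2:3]=[N+:6]=[N-:1].C[C:2]([N+](=O)[O-])=[CH2:4]`

Five atoms make up the ring in which the bonds change: C3, N6 and N1 come from diazomethane, and C4 and C2 come from an alkene that bears a nitro group. Diazomethane, `[CH2:3]=[N+:6]=[N-:1]`, is a chain of three heavy atoms. C3 is a methylene carbon with two hydrogens and no other substituent, N6 is the central nitrogen with the formal positive charge, and N1 is the terminal nitrogen with the formal negative charge. The alkene is `C[C:2]([N+](=O)[O-])=[CH2:4]`. Its C4 end is a terminal methylene carbon with two hydrogens. Its C2 end is the substituted carbon, and it carries a methyl group and a nitro group, each attached directly to this reacting atom. Two bonds form: C3-C4 joins the two methylene carbons, and N1-C2 joins the terminal nitrogen to the substituted carbon. In the same step, C3-N6 drops to a single bond and C4-C2 drops to a single bond. Every atom of both reactants ends up in the product, `C[C@@:2]1([N+](=O)[O-])[N:1]=[N:6][CH2:3][CH2:4]1`. This product is a pyrazoline, a ring of five atoms that runs from C2 to N1, N6, C3 and C4 and back to C2. N1 and N6 stand next to each other in the ring, joined by a double bond as drawn, and neither carries a formal charge. C3 and C4 are now adjacent ring methylene groups, with C3 bound to N6 and C4 bound to C2. The methyl and nitro groups both stay on C2, which stands next to N1 in the ring. C2 therefore holds four different groups: the methyl group, the nitro group, N1 and C4. It is a stereocentre, drawn here as one configuration.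

A card of this reaction's class is counted over 55 reactions that we have computed ourselves, each with a path that joins its two ends; each is, as drawn, a 1,3-dipolar cycloaddition of a diazo compound to an alkene; all of them are computed here along the path that bonds the substituted carbon of the alkene to the nitrogen end of the dipole, pair a diazo compound with a 1,1-disubstituted alkene, and vary in the group on the diazo carbon and in the second group on the carbon that bears a methyl group. Energies are electronic energies at ωB97M-V/def2-TZVP//B3LYP-D3(BJ)/def2-SVP in the gas phase; a barrier counts from the separated molecules. The card's barriers have a median of 16.9 kcal/mol; eight of ten lie between 11.4 kcal/mol and 22.4 kcal/mol. With each member left out in turn, the median of the others misses its barrier by 3.8 kcal/mol on the mean and comes within two kcal/mol for 31% of them. This reaction's own estimate, made without it, is 16.9 kcal/mol. The barrier from the calculation itself is 9.4 kcal/mol. That lies under the lower end of the span of the card's middle eight tenths. The estimate is 7.5 kcal/mol too high; this miss is larger than the card's mean error, 3.8 kcal/mol. At the saddle point, C3-C4 measures 2.11 Å to 2.24 Å in eight of ten of the card's reactions, 2.20 Å by the card's estimate and 2.15 Å in the calculation; N1-C2 measures 2.21 Å to 2.47 Å in eight of ten of the card's reactions, 2.32 Å by the card's estimate and 2.48 Å in the calculation. As judged by how far its bonds have changed, the saddle point is early.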